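In `CC/[N:1]=[C:8](\COC)[N:3](C)[C:2](C)=O>>CC[N:1](/[C:8](COC)=[N:3]/C)[C:2](C)=O` the bond to make is C2-N1 and the bond to break is C2-N3. As drawn, from left to right, this step is a 1,3-shift of an acyl group between the two nitrogens of an amidine. The reactant is an open-chain amidine with no ring anywhere in it. The carbon between the two nitrogens, C8, carries no hydrogen and has three neighbours: N1, N3 and the methylene end of a methoxymethyl group. N1 is joined to C8 by the drawn double bond and bears an ethyl group. That double bond is drawn with the ethyl group on the same side as the methoxymethyl group. N3 has three single bonds: to C8, to a methyl group and to C2. C2 is the carbonyl carbon of the acetyl group that moves, and it keeps its oxygen and its methyl group throughout. Neither nitrogen carries a hydrogen. N1 and N3 are both bonded to C8, and C2 passes from one nitrogen to the other while C8 stays attached to both. In the same step, N3-C8 rises to a double bond and C8-N1 drops to a single bond. The product is an isomer of the reactant. In it, N1 bears the ethyl group, the acetyl group and a single bond to C8, while N3 bears the methyl group and a double bond to C8, drawn with that methyl group on the same side as the methoxymethyl group. Electronic energies in the gas phase, barriers from the reactant at its lowest located minimum; both levels on geometries from B3LYP-D3(BJ)/def2-SVP. +0.3 kcal/mol: by so much this step's barrier moves from B3LYP-D3(BJ)/def2-SVP, 30.8 kcal/mol, to B3LYP-D3(BJ)/def2-TZVP, 31.1 kcal/mol. Over 30 steps of the class, computed alike, that change has a median of +0.2 kcal/mol; its middle eight tenths run from -0.4 kcal/mol to +0.9 kcal/mol: this step lies inside that span. The class's median move, +0.2 kcal/mol, is small: what counts on a next step of this class computed alike is the allowance: the barrier at B3LYP-D3(BJ)/def2-SVP with the median added came within 0.7 kcal/mol of the barrier at B3LYP-D3(BJ)/def2-TZVP in eight of ten or more of these steps. Held against this step: the sum, 31.0 kcal/mol, lies 0.1 kcal/mol from the barrier at B3LYP-D3(BJ)/def2-TZVP, 31.1 kcal/mol: inside the allowance.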